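`Clc1ccc(-[c:1]2nc[cH:2][n:4][n:5]2)cc1.c1csc([C:7]#[CH:3])c1`

Question: which numbers can stand for the barrier of the step below, and where does that step lead?

Answer: the bonds at stake are C1-C3 and C2-C7, which form, and C1-N5 and N4-C2, which break, in `Clc1ccc(-[c:1]2nc[cH:2][n:4][n:5]2)cc1.c1csc([C:7]#[CH:3])c1>>Clc1ccc(-[c:1]2nc[cH:2][c:7](-c3cccs3)[cH:3]2)cc1.[N:4]#[N:5]`. The ring of `Clc1ccc(-[c:1]2nc[cH:2][n:4][n:5]2)cc1` keeps C1, C2 and the nitrogen and carbon atoms that link them. C3 takes the place of N5, C7 takes the place of N4, and N4 and N5 leave as dinitrogen. How high is the saddle point of this step, in which kind of energy is it counted, and from which starting point?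

The step drawn here, read from left to right, is a Diels-Alder reaction of a triazine or pyridazine with an alkyne in which dinitrogen leaves in the same kinetic step. From the saddle point the path followed at this level leads down to the aromatic ring and dinitrogen and passes the bicyclic adduct's geometry without stopping at a minimum.

Unless something else is named, barriers are counted from the separated molecules and given in electronic energy, in the gas phase, at ωB97M-V/def2-TZVP//B3LYP-D3(BJ)/def2-SVP. The calculation gives the step a barrier of 24.0 kcal/mol at ωB97M-V/def2-TZVP//B3LYP-D3(BJ)/def2-SVP in the gas phase, in electronic energy, above the separated molecules. Zero-point energy is the first term to enter, and with it the step shows a barrier of 24.4 kcal/mol at ωB97M-V/def2-TZVP//B3LYP-D3(BJ)/def2-SVP in the gas phase, in electronic energy with zero-point energy, above the separated molecules. Enthalpy comes next, with a barrier of 24.0 kcal/mol at ωB97M-V/def2-TZVP//B3LYP-D3(BJ)/def2-SVP in the gas phase, in enthalpy, above the separated molecules. Free energy follows, and here the step has a barrier of 37.3 kcal/mol at ωB97M-V/def2-TZVP//B3LYP-D3(BJ)/def2-SVP in the gas phase, in free energy (harmonic, 1 atm), above the separated molecules.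

The treatment of low modes after Grimme places each vibration's entropy between that of a harmonic oscillator and that of a free rotor, the softer the vibration the closer to the rotor, and leaves zero-point energy and enthalpy harmonic. That treatment of the vibrations brings a barrier of 38.7 kcal/mol at ωB97M-V/def2-TZVP//B3LYP-D3(BJ)/def2-SVP in the gas phase, in free energy (low modes after Grimme, 1 atm), above the separated molecules. The standard state is the last term to change. With it, the harmonic count comes to a barrier of 35.4 kcal/mol at ωB97M-V/def2-TZVP//B3LYP-D3(BJ)/def2-SVP in the gas phase, in free energy (harmonic, 1 M), above the separated molecules. The count with treated low modes comes to a barrier of 36.8 kcal/mol at ωB97M-V/def2-TZVP//B3LYP-D3(BJ)/def2-SVP in the gas phase, in free energy (low modes after Grimme, 1 M), above the separated molecules.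

From where is the barrier counted? The two partners also form a complex, and this minimum offers a second starting point. From that complex the step has a barrier of 29.2 kcal/mol at ωB97M-V/def2-TZVP//B3LYP-D3(BJ)/def2-SVP in the gas phase, in electronic energy, above the complex of the two partners. In free energy, the same zero carries a barrier of 32.5 kcal/mol at ωB97M-V/def2-TZVP//B3LYP-D3(BJ)/def2-SVP in the gas phase, in free energy (harmonic, 1 M), above the complex of the two partners. How far apart do the two starting points lie? Counted from the complex of the two partners the barrier in electronic energy at B3LYP-D3(BJ)/def2-SVP in the gas phase is 7.2 kcal/mol higher than counted from the separated molecules. The depth of the complex is no sharp number here: in a double-zeta basis close partners borrow each other's basis functions, and that lowers both the complex and the transition state by a few kcal/mol against the separated molecules.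

Where does the step lead? The path ends with a -92.4 kcal/mol reaction energy at B3LYP-D3(BJ)/def2-SVP in the gas phase, in electronic energy, between the minima at the two ends of the path. The step also carries a -96.5 kcal/mol reaction energy at ωB97M-V/def2-TZVP//B3LYP-D3(BJ)/def2-SVP in the gas phase, in electronic energy, between the minima at the two ends of the path.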